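The phenyl ring, the triazole, the piperidine with its methyl group and the hydroxyl group stay the same on both sides of this step. I start from the drawing: `C1CC(Cn2cnc(n2)[C@:5](c2ccccc2)([CH:4]2[CH2:7][CH2:6][CH2:2][CH2:1][CH2:3]2)O)CCN1C`

No bond forms or breaks: this is a cyclohexane ring moving out of its chair. I trace the moving ring as C4-C7-C6-C2-C1-C3, and C3 bonds back to C4. C4 is the one substituted ring carbon, and the other five are plain methylene carbons. C3 and C7 stand beside C4. C5 hangs from C4 and carries the hydroxyl group, the phenyl ring and the triazole. A methylene bridge links the triazole to the piperidine, far from the moving ring. Both geometries and energies were taken from the neural network potential OrbMol v2.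

I have questions. Where does C5 stand on C4 at the start? What form does the ring reach? How far does it pucker? What does the climb cost? Does the step reach the other chair?

The potential stands in for ωB97M-V with def2-TZVPD. I take the shapes first. C5 on C4 is equatorial in the starting chair. The two minima are a chair and a boat-like form. The ring's puckering amplitude moves from 0.57 Å through 0.58 Å at the transition state to 0.72 Å. Now I turn to the energies.

Energies are gas-phase electronic energy, measured from the first minimum. I find a 10.7 kcal/mol barrier on the way up.

The path started from a single starting conformer. The second minimum sits 6.6 kcal/mol above the first. From the boat-like form, I read a return barrier of 4.1 kcal/mol.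

The opposite chair lies beyond this step and was left out.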